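What could the forecaster see, and what could it not see? It had the structures, the bonds that change, the level and the medium. It saw no number of the calculation. You now have in front of you what it had: `[N-:8]=[N+:7]=[O:5].COc1ccc([C:1]#[CH:9])cc1>>COc1ccc(-[c:1]2[o:5][n:7][n:8][cH:9]2)cc1`. As drawn, from left to right, this step is a 1,3-dipolar cycloaddition of nitrous oxide to an alkyne. Partner A is `[N-:8]=[N+:7]=[O:5]`, which bears O5, N7 and N8, and partner B is `[CH:9]#[C:1]c1ccc(OC)cc1`, which bears C1 and C9.

Read the labels with me. O5 and N8 are the two ends of partner A, with N7 between them. C1 carries the methoxyphenyl ring and C9 carries a hydrogen. Two bonds form, O5-C1 and N8-C9, and the product has a ring of five atoms.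

Now, how high is the barrier? The forecaster reasoned that the filled orbital of the alkyne would feed the empty orbital of nitrous oxide. It thought that the methoxyphenyl group should make the alkyne a better donor and lower the barrier somewhat. It also reasoned that nitrous oxide would be reluctant to give up its linear, very stable arrangement. That reluctance should keep the barrier up, and from there the forecaster settled on a value.

What about the two new bonds? The forecaster expected the terminal nitrogen to be the most electrophilic end of the dipole. It expected the unsubstituted alkyne carbon to be the most accessible end of its partner. The forecaster pictured positive character building on the aryl-bearing carbon, and it reasoned that the methoxyphenyl group would stabilise that charge. The oxygen end could then hang back, so the forecaster guessed a length for each bond with the carbon-oxygen contact the longer.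

And the look of the transition state? The forecaster reasoned that a reaction exothermic overall would still have to pay for bending and reorganising the dipole. It concluded that the transition state would be central.

Now turn to the calculation. The setting, unless another is named: electronic energy, PBE0-D3(BJ)/def2-TZVP//B3LYP-D3(BJ)/def2-SVP, the gas phase, with a barrier measured from the separated molecules. To start, the calculation gives a barrier that comes to 22.8 kcal/mol in electronic energy above the separated molecules at B3LYP-D3(BJ)/def2-SVP in the gas phase. Next comes a barrier that comes to 25.7 kcal/mol in electronic energy above the separated molecules at PBE0-D3(BJ)/def2-TZVP//B3LYP-D3(BJ)/def2-SVP in the gas phase. The blind forecast of 27.0 kcal/mol for the barrier in electronic energy above the separated molecules at PBE0-D3(BJ)/def2-TZVP//B3LYP-D3(BJ)/def2-SVP in the gas phase was 1.3 kcal/mol too high, which counts as a hit.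

What do the two partners pay at the saddle point? The electronic distortion energy of partner B at B3LYP-D3(BJ)/def2-SVP in the gas phase, 9.2 kcal/mol, is smaller than that of partner A, 29.3 kcal/mol. Set against that, the calculation has an electronic interaction energy of -15.6 kcal/mol between the two distorted partners at the transition state at B3LYP-D3(BJ)/def2-SVP in the gas phase. Beyond the saddle point, the step ends with a reaction energy that comes to -48.9 kcal/mol in electronic energy between the separate, relaxed molecules of the two sides at PBE0-D3(BJ)/def2-TZVP//B3LYP-D3(BJ)/def2-SVP in the gas phase. And the path between the two ends? The path runs in one stage.

Look at the oxygen side of the ring. The optimised structure has O5-C1 measuring 2.25 Å at the transition state. The forecast of 2.30 Å for O5-C1 was 0.05 Å too long, which counts as a hit. On the nitrogen side, the calculation finds N8-C9 measuring 1.98 Å. The forecast of 2.02 Å for N8-C9 was 0.04 Å too long, which counts as a hit. For scale, compare O5-C1 measuring 1.33 Å at the product end of the path and N8-C9 measuring 1.37 Å.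

One definition comes in here: by bond order is meant the Wiberg bond order in the IAO basis, at B3LYP-D3(BJ)/def2-SVP. Inside the partners, the saddle point has an O5-N7 bond order of 1.44 at the transition state, an N7-N8 bond order of 2.10 and a C1-C9 bond order of 2.42. How far have the new bonds come? O5-C1 has covered 20% of the way to its product bond order, and N8-C9 has covered 32% of the way to its product bond order. On average the two forming bonds stand at 26% of their change in bond order. The blind forecast that the transition state would be central does not hold: the transition state is early.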